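Bonds to make and break in `C[C:5]#[N+:4][N-:6]/[C:9](C)=[N:1]/c1ccoc1>>C[c:5]1[n:4][n:6][c:9](C)[n:1]1-c1ccoc1`: one to make, C5-N1, and none to break outright. The rest is reshuffling. N6-C9 rises to a double bond and C9-N1 drops to a single bond, while C5-N4, drawn triple on the left, stands in the ring on the right. N4 carries the formal plus charge and N6 the formal minus; the ring as drawn carries neither. The product is a five-membered ring of C5, N4, N6, C9 and N1, with a methyl group on C5, another on C9, and the furan ring on N1.

The step drawn here, read from left to right, is a ring closure of an N-imidoyl nitrile imine to a 4H-1,2,4-triazole.

Note for later: the saddle point and the minima on both sides were optimised at B3LYP-D3(BJ)/def2-SVP, gas phase, and every other level here is a single point on those structures. Open questions: how high is the saddle point on the way to C5-N1, how far down does the ring lie, and how much do those numbers differ from level to level?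

Energies are given in electronic energy at B3LYP-D3(BJ)/def2-SVP in the gas phase, unless something else is named, and a barrier is counted from the minimum at the reactant end of the path. The step has a barrier of 5.1 kcal/mol in electronic energy above the minimum at the reactant end of the path at B3LYP-D3(BJ)/def2-SVP in the gas phase. Between the open chain and the ring stands a reaction energy of -51.8 kcal/mol in electronic energy between the minima at the two ends of the path at B3LYP-D3(BJ)/def2-SVP in the gas phase.

Start with one change: the dispersion term comes off, basis set untouched. That leaves a barrier of 6.4 kcal/mol in electronic energy above the minimum at the reactant end of the path at B3LYP/def2-SVP//B3LYP-D3(BJ)/def2-SVP in the gas phase. At B3LYP-D3(BJ)/def2-SVP, in electronic energy, the D3(BJ) dispersion term lowers the barrier, counted from the minimum at the reactant end of the path, by 1.3 kcal/mol. The two ends now stand at a reaction energy of -49.4 kcal/mol in electronic energy between the minima at the two ends of the path at B3LYP/def2-SVP//B3LYP-D3(BJ)/def2-SVP in the gas phase.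

Now the other basis set, dispersion term back on. The step has a barrier of 4.2 kcal/mol in electronic energy above the minimum at the reactant end of the path at B3LYP-D3(BJ)/6-31G(d)//B3LYP-D3(BJ)/def2-SVP in the gas phase. Set against B3LYP-D3(BJ)/def2-SVP, B3LYP-D3(BJ)/6-31G(d)//B3LYP-D3(BJ)/def2-SVP moves the barrier, counted from the minimum at the reactant end of the path, by 0.9 kcal/mol, which counts as about the same, both in electronic energy in the gas phase. For the two ends, the calculation has a reaction energy of -54.3 kcal/mol in electronic energy between the minima at the two ends of the path at B3LYP-D3(BJ)/6-31G(d)//B3LYP-D3(BJ)/def2-SVP in the gas phase.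

Same basis set, dispersion term off again. Here the step has a barrier of 5.5 kcal/mol in electronic energy above the minimum at the reactant end of the path at B3LYP/6-31G(d)//B3LYP-D3(BJ)/def2-SVP in the gas phase. Set against B3LYP-D3(BJ)/def2-SVP, B3LYP/6-31G(d)//B3LYP-D3(BJ)/def2-SVP moves the barrier, counted from the minimum at the reactant end of the path, by 0.4 kcal/mol, which counts as about the same, both in electronic energy in the gas phase. The ends of the path come with a reaction energy of -51.9 kcal/mol in electronic energy between the minima at the two ends of the path at B3LYP/6-31G(d)//B3LYP-D3(BJ)/def2-SVP in the gas phase.

Next a change of functional, with the starting basis set and the dispersion term in place. The step has a barrier of 5.2 kcal/mol in electronic energy above the minimum at the reactant end of the path at PBE0-D3(BJ)/def2-SVP//B3LYP-D3(BJ)/def2-SVP in the gas phase. Set against B3LYP-D3(BJ)/def2-SVP, PBE0-D3(BJ)/def2-SVP//B3LYP-D3(BJ)/def2-SVP moves the barrier, counted from the minimum at the reactant end of the path, by 0.1 kcal/mol, which counts as about the same, both in electronic energy in the gas phase. Between the ends stands a reaction energy of -57.1 kcal/mol in electronic energy between the minima at the two ends of the path at PBE0-D3(BJ)/def2-SVP//B3LYP-D3(BJ)/def2-SVP in the gas phase.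

The final level changes functional and basis set in one go. The step has a barrier of 4.0 kcal/mol in electronic energy above the minimum at the reactant end of the path at ωB97M-V/def2-TZVP//B3LYP-D3(BJ)/def2-SVP in the gas phase. Set against B3LYP-D3(BJ)/def2-SVP, ωB97M-V/def2-TZVP//B3LYP-D3(BJ)/def2-SVP lowers the barrier, counted from the minimum at the reactant end of the path, by 1.1 kcal/mol, both in electronic energy in the gas phase. For the open chain and the ring, the calculation has a reaction energy of -59.8 kcal/mol in electronic energy between the minima at the two ends of the path at ωB97M-V/def2-TZVP//B3LYP-D3(BJ)/def2-SVP in the gas phase.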